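A: The forecaster's first thought on seeing `[CH2:8]=[CH:1][O:6][C:5](O)=C(C)C` and `CC(C)=[C:5](O)[CH2:8][CH:1]=[O:6]` concerned the ring. The vinyl group hangs on O6, and C5 has to travel from O6 to the terminal carbon C8. Only C1 lies between O6 and C8, so the reacting atoms C5, O6, C1 and C8 close a ring of four atoms.

B: Which bonds are at stake, as drawn?

A: C5-C8 forms and C5-O6 breaks. C1-O6 rises to a double bond, and C1-C8 drops to a single bond. An aldehyde stands where the vinyl ether stood.

B: And what did the forecaster make of a ring that small?

A: The forecaster reasoned that a four-membered array would be awkward for the orbitals and costly. It expected a climb well above that of a shift through a wider ring.

B: Did it see anything that would ease the climb?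

A: The forecaster argued that the hydroxy group and the dimethyl-substituted double bond on C5 would let the migrating carbon tolerate a separation of charge. It also expected the new carbon-carbon bond to be stronger than the carbon-oxygen bond given up. The forecaster concluded that polar character and a release of energy should pull the climb below that of a purely thermal shift of this kind.

B: What about the geometry?

A: The forecaster pictured both bonds at C5 as stretched, the forming one somewhat longer than the breaking one. It expected a central saddle point, with making and breaking at about the midpoint, despite the release of energy.

B: Then to the optimised saddle point. Where does the forming bond stand?

A: The calculation finds a C5-C8 distance of 2.20 Å at the transition state. On this distance, the forecast of 2.05 Å for C5-C8 was 0.15 Å too short, which counts as a hit.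

B: And the bond to oxygen?

A: It starts with a C5-O6 distance of 1.38 Å at the reactant end of the path. The saddle point has a C5-O6 distance of 2.00 Å at the transition state. The forecast of 1.90 Å for C5-O6 was 0.10 Å too short, which counts as a hit.

B: How high is the climb?

A: A convention comes in here: barriers are counted from the minimum at the reactant end of the path; unless something else is named they are given in electronic energy, in the gas phase, at ωB97M-V/def2-TZVP//B3LYP-D3(BJ)/def2-SVP. The computed path shows a barrier of 72.0 kcal/mol in electronic energy above the minimum at the reactant end of the path at ωB97M-V/def2-TZVP//B3LYP-D3(BJ)/def2-SVP in the gas phase. For that height, the blind forecast of 42.0 kcal/mol for the barrier in electronic energy above the minimum at the reactant end of the path at ωB97M-V/def2-TZVP//B3LYP-D3(BJ)/def2-SVP in the gas phase was 30.0 kcal/mol too low.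

B: What is the energy at the other end?

A: The aldehyde side comes with a -14.9 kcal/mol reaction energy in electronic energy between the minima at the two ends of the path at ωB97M-V/def2-TZVP//B3LYP-D3(BJ)/def2-SVP in the gas phase.

B: How far have the bonds come at the top?

A: A word on the analysis: the charges are IAO charges and the bond orders are of Wiberg's kind, in the IAO basis, at B3LYP-D3(BJ)/def2-SVP. By that count, C5-C8 stands at 39% of its change in bond order at the transition state, and C5-O6 stands at 64% of its change in bond order. Across the pair, the two forming and breaking bonds have made 52% of their change in bond order on average.

B: Where does that place the saddle point along the path?

A: Regarding its position, the blind forecast that the transition state would be central holds: this is a central transition state.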